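Start with the drawing: `Fc1cccc([C:7](=[O:4])[N-:8][N+:1]#[C:9]c2ccccc2)c1>>Fc1cccc(-[c:7]2[o:4][c:9](-c3ccccc3)[n:1][n:8]2)c1`. On the left, C7 carries the phenyl ring with its fluorine and is double-bonded to the carbonyl oxygen O4. C9, at the other end of the chain, carries a plain phenyl ring. Between them stand N8, drawn with a negative charge, and N1, drawn with a positive charge and a triple bond to C9. The step drawn here, read from left to right, is a ring closure of an N-acyl nitrile imine to a 1,3,4-oxadiazole. The product holds a five-membered ring. The one new bond is C9-O4. C7-O4 drops to a single bond, C9-N1 drops from a triple to a double bond, and N8-C7 gains double-bond character.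

That leaves some plain questions. How close are O4 and C9 at the saddle point? How far have the bonds around them moved by then? What happens to the charge on the two atoms that meet? How high is the climb, and where does the step end?

By bond order is meant the Wiberg bond order in the IAO basis, by charge the IAO charge, at B3LYP-D3(BJ)/def2-SVP. The optimised saddle point has a single imaginary frequency of 194i cm-1. The new bond there stands with C9-O4 at 2.30 Å at the transition state, and the finished ring has C9-O4 at 1.36 Å at the product end of the path. The saddle point carries a bond order of 0.21 for C9-O4 at the transition state. C9-O4 stands at 16% of its change in bond order. Around the carbonyl carbon, the structure shows a bond order of 1.59 for C7-O4 and a bond order of 1.22 for N8-C7. The triple bond of the left-hand drawing shows a bond order of 2.21 for C9-N1. This is an early transition state, and along the path the bonds change in one stage.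

Now the two atoms that meet. The oxygen O4 carries a charge of -0.48 e on O4 at the reactant end of the path and a charge of -0.47 e on O4 at the transition state. The carbon C9 carries a charge of 0.11 e on C9 at the reactant end of the path and a charge of 0.20 e on C9 at the transition state.

That brings us to the energy. Energies are given in electronic energy at B3LYP-D3(BJ)/def2-TZVP//B3LYP-D3(BJ)/def2-SVP in the gas phase, unless something else is named, and a barrier is counted from the minimum at the reactant end of the path. For this ring closure, the calculation gives a barrier of 6.5 kcal/mol in electronic energy above the minimum at the reactant end of the path at B3LYP-D3(BJ)/def2-TZVP//B3LYP-D3(BJ)/def2-SVP in the gas phase. The step ends with a reaction energy in electronic energy between the minima at the two ends of the path at B3LYP-D3(BJ)/def2-TZVP//B3LYP-D3(BJ)/def2-SVP in the gas phase that comes to -30.7 kcal/mol. B3LYP-D3(BJ)/def2-TZVP puts this step's reaction energy too high: on the same geometries ωB97M-V/def2-TZVP gives -40.2 kcal/mol.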